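`C/[CH:8]=[C:3](/C)[NH:4][C:1](=O)[NH2:5]`

Study notes on this step, for later. Start with the drawing. C3 carries a methyl group and is double-bonded to C8, which has a methyl group of its own. N4 sits on C3 and links it to the carbonyl carbon C1. C1 also bears the terminal nitrogen N5, and N5 carries H5. The reaction as drawn: `C/[CH:8]=[C:3](/C)[NH:4][C:1](=O)[NH2:5]>>[H]/[N:4]=[C:3](/C)[CH2:8]C.O=[C:1]=[NH:5]`.

Read off the two sides: C8-H5 forms, while N5-H5 and N4-C1 break. C1-N5 rises to a double bond and N4-C3 rises to a double bond, and C3-C8 drops to a single bond. N4, C3 and C8 stay in the imine fragment, and C1, N5 and the oxygen leave as isocyanic acid. At the transition state the reacting atoms form a ring of six atoms: C8, C3, N4, C1, N5 and H5.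

What would one expect from the structures alone? The forecaster reasoned that breaking N4-C1 would give up the conjugation of the N4 lone pair with the carbonyl. It reasoned that the imine double bond and the isocyanic acid fragment would pay back part of that cost. The forecaster judged that the barrier should be demanding but not prohibitive. The forecaster reasoned that H5 would be the light atom and mistook N5-H5 for the weaker bond (N4-C1 is in fact the weaker of the two), so it expected N5-H5 to change before N4-C1. The forecaster concluded that a somewhat endothermic step should have a central transition state. It expected a single saddle point with no intermediate on the way.

Now the path itself. What follows is electronic energy at B3LYP-D3(BJ)/def2-SVP in the gas phase wherever nothing else is named, with each barrier counted from the minimum at the reactant end of the path. Also, for these notes, by bond order is meant the Wiberg bond order in the IAO basis, by charge the IAO charge.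

The bonds to watch are C8-H5, N5-H5 and N4-C1. 25% into the stretch of the path in which the bonds change, the electronic energy at B3LYP-D3(BJ)/def2-SVP in the gas phase stands at 24.3 kcal/mol above the minimum at the reactant end of the path; C8-H5 is 1.97 Å long (bond order 0.04), N5-H5 is 1.02 Å long (0.84), N4-C1 is 1.54 Å long (0.87).

Where does the transition state lie? The transition state comes at 51% of the stretch of the path in which the bonds change. The blind forecast that the transition state would be central holds: judged by how far the bond changes have come, the transition state is central.

How high is that saddle point? The calculation gives a 56.8 kcal/mol barrier in electronic energy above the minimum at the reactant end of the path at B3LYP-D3(BJ)/def2-SVP in the gas phase. Beside it stands a 58.6 kcal/mol barrier in electronic energy above the minimum at the reactant end of the path at ωB97M-V/def2-TZVP//B3LYP-D3(BJ)/def2-SVP in the gas phase. The height of the climb: the blind forecast of 40.0 kcal/mol for the barrier in electronic energy above the minimum at the reactant end of the path at B3LYP-D3(BJ)/def2-SVP in the gas phase came out 16.8 kcal/mol too low.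

Do the two bonds to H5 change in one go or one after the other? Along the path N5-H5 and C8-H5 change together. On the sequence of the bonds, the blind forecast that N5-H5 would change before N4-C1 along the path meets numbers that point both ways: N4-C1 is the more stretched early on, but N5-H5 is ahead past the saddle point, so neither leads by enough on every measure for a firm call. The forecast that the path would run in one stage holds: the path has a single stage.

Past the saddle point, the same three bonds again: C8-H5, N5-H5 and N4-C1. 75% into the stretch of the path in which the bonds change, the electronic energy at B3LYP-D3(BJ)/def2-SVP in the gas phase stands at 47.1 kcal/mol above the minimum at the reactant end of the path; C8-H5 is 1.12 Å long (bond order 0.83), N5-H5 is 2.05 Å long (0.05), N4-C1 is 1.92 Å long (0.33). The point at 75% of that stretch is not the path's end: its energy stands 27.6 kcal/mol above the minimum at the product end of the path. The whole step comes with a 19.5 kcal/mol reaction energy in electronic energy between the minima at the two ends of the path at B3LYP-D3(BJ)/def2-SVP in the gas phase.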